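Here is the step as drawn: `Fc1cccc([N:2]=[N+:8]=[N-:6])c1.CC(=O)O[CH:4]=[CH2:1]>>CC(=O)O[C@H:4]1[N:2](c2cccc(F)c2)[N:8]=[N:6][CH2:1]1`. Look at the groups on the reacting atoms. N2 carries the aryl ring with its fluorine, N8 stands in the middle of the azide, and N6 at the far end carries no group at all. On the alkene, C4 carries the acetoxy oxygen, and C1 is a bare methylene end. Two bonds must form, N2-C4 and N6-C1, and a ring of five atoms closes.

As drawn, from left to right, this step is a 1,3-dipolar cycloaddition of an azide to an alkene.

What should the barrier depend on? The forecaster reasoned that the cost of bending the azide and distorting the alkene would set it. It thought the alkene a weak partner for the azide, and it expected only slight help from electronic matching. And what should the step release? The forecaster reasoned that a high-energy azide would pay out on trading two pi bonds for two sigma bonds. It expected some of that gain to be given back by the lost conjugation of the aryl group and by a weak nitrogen-nitrogen double bond in the ring.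

Now to the calculation, and you need the convention first: unless something else is named, an energy here is an electronic energy at ωB97M-V/def2-TZVP on geometries from B3LYP-D3(BJ)/def2-SVP in the gas phase and a barrier is counted from the separated molecules. So how high is the saddle point? The calculation finds a 17.0 kcal/mol barrier in electronic energy above the separated molecules at ωB97M-V/def2-TZVP//B3LYP-D3(BJ)/def2-SVP in the gas phase. The blind forecast of 23.0 kcal/mol for the barrier in electronic energy above the separated molecules at ωB97M-V/def2-TZVP//B3LYP-D3(BJ)/def2-SVP in the gas phase proved 6.0 kcal/mol too high.

That is the bare electronic energy, so take the other kinds in turn. Zero-point energy is the vibrational energy that a molecule keeps even in its lowest state. With that term in place, the climb comes out as an 18.2 kcal/mol barrier in electronic energy with zero-point energy above the separated molecules at ωB97M-V/def2-TZVP//B3LYP-D3(BJ)/def2-SVP in the gas phase. Enthalpy then shows a 17.5 kcal/mol barrier in enthalpy above the separated molecules at ωB97M-V/def2-TZVP//B3LYP-D3(BJ)/def2-SVP in the gas phase. Free energy brings a 31.8 kcal/mol barrier in free energy (harmonic, 1 atm) above the separated molecules at ωB97M-V/def2-TZVP//B3LYP-D3(BJ)/def2-SVP in the gas phase. Treat the low modes differently and you have a 32.6 kcal/mol barrier in free energy (low modes after Grimme, 1 atm) above the separated molecules at ωB97M-V/def2-TZVP//B3LYP-D3(BJ)/def2-SVP in the gas phase. Change the standard state and that becomes a 30.7 kcal/mol barrier in free energy (low modes after Grimme, 1 M) above the separated molecules at ωB97M-V/def2-TZVP//B3LYP-D3(BJ)/def2-SVP in the gas phase. The harmonic treatment at that standard state gives a 29.9 kcal/mol barrier in free energy (harmonic, 1 M) above the separated molecules at ωB97M-V/def2-TZVP//B3LYP-D3(BJ)/def2-SVP in the gas phase.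

From where are you counting, though? So far the zero has been the separated molecules. The two partners also form a complex, and from there you find a 23.4 kcal/mol barrier in electronic energy above the complex of the two partners at ωB97M-V/def2-TZVP//B3LYP-D3(BJ)/def2-SVP in the gas phase. The same zero yields a 25.5 kcal/mol barrier in free energy (low modes after Grimme, 1 atm) above the complex of the two partners at ωB97M-V/def2-TZVP//B3LYP-D3(BJ)/def2-SVP in the gas phase. How far apart do the two zeros lie?

Counted from the complex of the two partners the barrier in electronic energy at B3LYP-D3(BJ)/def2-SVP in the gas phase is 8.2 kcal/mol higher than counted from the separated molecules. Keep basis-set superposition in mind: with a double-zeta basis, partners that sit close use each other's basis functions, so the complex and the saddle point both come out a few kcal/mol too low relative to the separated molecules.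

Where does the step lead? The path ends with a -28.5 kcal/mol reaction energy in electronic energy between the minima at the two ends of the path at ωB97M-V/def2-TZVP//B3LYP-D3(BJ)/def2-SVP in the gas phase. The geometry method alone has a -23.4 kcal/mol reaction energy in electronic energy between the minima at the two ends of the path at B3LYP-D3(BJ)/def2-SVP in the gas phase. The two sides as separate molecules show a -34.9 kcal/mol reaction energy in electronic energy between the separate, relaxed molecules of the two sides at ωB97M-V/def2-TZVP//B3LYP-D3(BJ)/def2-SVP in the gas phase. The blind forecast of -30.0 kcal/mol for the reaction energy in electronic energy between the separate, relaxed molecules of the two sides at ωB97M-V/def2-TZVP//B3LYP-D3(BJ)/def2-SVP in the gas phase proved 4.9 kcal/mol too high.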